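`O=[N+]([O-])/[CH:2]=[CH:3]/[CH:7]=[CH2:8].Fc1cccc(C[CH:1]=[O:9])c1`

The nitro group stands on C2, one end of the diene `O=[N+]([O-])/[CH:2]=[CH:3]/[CH:7]=[CH2:8]`, and C8 at the other end carries only hydrogens. In the aldehyde `Fc1cccc(C[CH:1]=[O:9])c1` the carbonyl carbon C1 carries a methylene, and the methylene carries the 3-fluorophenyl ring. Drawn out, the reaction is `O=[N+]([O-])/[CH:2]=[CH:3]/[CH:7]=[CH2:8].Fc1cccc(C[CH:1]=[O:9])c1>>O=[N+]([O-])[C@H:2]1[CH:3]=[CH:7][CH2:8][C@H:1](Cc2cccc(F)c2)[O:9]1`. Two bonds form, C8-C1 and C2-O9, and a six-membered ring closes. C7-C3 rises to a double bond, and C2-C3, C7-C8 and C1-O9 drop to single bonds.

The second member changes one thing: the aldehyde becomes `[O:9]=[CH:1]Cc1c(F)c(F)c(F)c(F)c1F`, with a pentafluorophenyl ring in place of the 3-fluorophenyl ring. The ring is attached to the methylene next to C1, and no atom of the ring forms a new bond.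

The forecaster reasoned that five fluorines would pull on the carbonyl through the methylene. It expected this pull to make C1 a better partner for C8 and to weaken O9 slightly as a donor. It expected the gain at C1 to outweigh the loss at O9. The forecaster argued that the heavily fluorinated ring would also make better contact with the nitro group and the diene. It expected the pentafluorophenyl member to have the lower barrier, and it guessed a size for the gap.

The setting, unless another is named: electronic energy, ωB97M-V/def2-TZVP//B3LYP-D3(BJ)/def2-SVP, the gas phase, with a barrier measured from the separated molecules. The blind forecast that the pentafluorophenyl member would have the lower barrier does not hold: the barrier in electronic energy above the separated molecules at ωB97M-V/def2-TZVP//B3LYP-D3(BJ)/def2-SVP in the gas phase for the pentafluorophenyl member, 27.4 kcal/mol, is higher than that for the 3-fluorophenyl member, 26.3 kcal/mol. Set side by side, the barrier in electronic energy above the separated molecules at ωB97M-V/def2-TZVP//B3LYP-D3(BJ)/def2-SVP in the gas phase of the pentafluorophenyl member lies 1.1 kcal/mol above that of the 3-fluorophenyl member. For the size of that difference, the blind forecast of 1.5 kcal/mol for the gap by which the pentafluorophenyl member would lie below the other, both barriers taken in electronic energy above the separated molecules at ωB97M-V/def2-TZVP//B3LYP-D3(BJ)/def2-SVP in the gas phase, came out 2.6 kcal/mol too large.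

Now to the transition states themselves. In each member the reacting atoms there form a ring of six atoms, exo. Charges are IAO charges and bond orders are Wiberg bond orders in the IAO basis, at B3LYP-D3(BJ)/def2-SVP. The aryl ring hangs off C1 through the methylene. The bond to ask about next is C8-C1, then C2-O9, and then the charges on C8, C2, C1 and O9. On all of these, the two members are about the same in the share of its change in bond order that C8-C1 has made, the share of its change in bond order that C2-O9 has made, the charge on C8, the charge on C2, the charge on C1 and the charge on O9, all at the transition state. As for the position along the path, the transition state is central in both members.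

At the end of the step, with the ring closed, the reaction energy in electronic energy between the separate, relaxed molecules of the two sides at ωB97M-V/def2-TZVP//B3LYP-D3(BJ)/def2-SVP in the gas phase for the 3-fluorophenyl member, -32.7 kcal/mol, and that for the pentafluorophenyl member, -33.4 kcal/mol, are about the same. A second pair of barriers stands beside the first: the barrier in electronic energy above the separated molecules at B3LYP-D3(BJ)/def2-SVP in the gas phase for the 3-fluorophenyl member, 20.0 kcal/mol, and that for the pentafluorophenyl member, 20.9 kcal/mol, are about the same.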